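`CC(=O)OCc1cccc(-[c:6]2[n:4][s:3][c:5](=O)[o:2]2)c1`

We have two bonds to break on this board, C6-O2 and S3-C5, and none to make, in the step `CC(=O)OCc1cccc(-[c:6]2[n:4][s:3][c:5](=O)[o:2]2)c1>>CC(=O)OCc1cccc([C:6]#[N+:4][S-:3])c1.O=[C:5]=[O:2]`. Both belong to the ring of five atoms on the left, made up of C6, N4, S3, C5 and O2, and the benzene ring with its ester side chain hangs on C6. On the right, C5 and O2 stand in carbon dioxide, where C5-O2 rises to a double bond. C6-N4 is drawn there as a triple bond, with a formal positive charge on N4 and a formal negative charge on S3.

As drawn, from left to right, this step is a loss of carbon dioxide from a 1,3,4-oxathiazol-2-one to a nitrile sulfide.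

How high is the saddle point between these two sides? And how much does that number depend on the level we ask? The saddle point and the minima on both sides were optimised at B3LYP-D3(BJ)/def2-SVP, in gas phase, and every other level here is a single point on those structures. What follows is electronic energy at B3LYP-D3(BJ)/def2-SVP in the gas phase wherever nothing else is named, with each barrier counted from the reactant at its lowest located minimum. For the saddle point, the calculation finds a barrier of 34.0 kcal/mol in electronic energy above the reactant at its lowest located minimum at B3LYP-D3(BJ)/def2-SVP in the gas phase.

Now we change the basis set alone, and the step has a barrier of 33.4 kcal/mol in electronic energy above the reactant at its lowest located minimum at B3LYP-D3(BJ)/def2-TZVP//B3LYP-D3(BJ)/def2-SVP in the gas phase. A second functional on the original basis set brings a barrier of 40.7 kcal/mol in electronic energy above the reactant at its lowest located minimum at ωB97X-D/def2-SVP//B3LYP-D3(BJ)/def2-SVP in the gas phase. The remaining level swaps both functional and basis set, and there we find a barrier of 41.7 kcal/mol in electronic energy above the reactant at its lowest located minimum at ωB97M-V/def2-TZVP//B3LYP-D3(BJ)/def2-SVP in the gas phase.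

What about the two ends of the path, with the ring on one side and the two separate products on the other? We start again from the geometry's own level, which has a reaction energy of 14.7 kcal/mol in electronic energy between the separate, relaxed molecules of the two sides at B3LYP-D3(BJ)/def2-SVP in the gas phase. The change of basis set gives a reaction energy of 11.7 kcal/mol in electronic energy between the separate, relaxed molecules of the two sides at B3LYP-D3(BJ)/def2-TZVP//B3LYP-D3(BJ)/def2-SVP in the gas phase. The second functional gives a reaction energy of 18.9 kcal/mol in electronic energy between the separate, relaxed molecules of the two sides at ωB97X-D/def2-SVP//B3LYP-D3(BJ)/def2-SVP in the gas phase. The remaining level gives a reaction energy of 21.9 kcal/mol in electronic energy between the separate, relaxed molecules of the two sides at ωB97M-V/def2-TZVP//B3LYP-D3(BJ)/def2-SVP in the gas phase.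

Back to the saddle point, and to the question of how each barrier stands against the one we began with. For the basis set alone, in electronic energy in the gas phase, the change from B3LYP-D3(BJ)/def2-SVP to B3LYP-D3(BJ)/def2-TZVP//B3LYP-D3(BJ)/def2-SVP moves the barrier, counted from the reactant at its lowest located minimum, by 0.6 kcal/mol, which counts as about the same. For the second functional, in electronic energy in the gas phase, the change from B3LYP-D3(BJ)/def2-SVP to ωB97X-D/def2-SVP//B3LYP-D3(BJ)/def2-SVP raises the barrier, counted from the reactant at its lowest located minimum, by 6.7 kcal/mol. And for the remaining level, in electronic energy in the gas phase, the change from B3LYP-D3(BJ)/def2-SVP to ωB97M-V/def2-TZVP//B3LYP-D3(BJ)/def2-SVP raises the barrier, counted from the reactant at its lowest located minimum, by 7.7 kcal/mol.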